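Start at the reactant end of the path, where no bond has begun to change and the two molecules are still separate: `CC[C:5]#[N+:6][N-:2]C.N#C/[CH:1]=[CH:9]/C#N>>CC[C:5]1=[N:6][N:2](C)[C@H:9](C#N)[C@H:1]1C#N`. The step drawn here, read from left to right, is a 1,3-dipolar cycloaddition of a nitrile imine to an alkene.

Going through the nitrile imine atom by atom, for later me. In `CC[C:5]#[N+:6][N-:2]C` a chain runs from an ethyl group through C5 and N6 to N2, and it ends in a methyl group. C5 carries the ethyl group and is triple-bonded to N6. N6 is drawn with a formal plus charge and N2 with a formal minus charge, and a single bond joins the two nitrogens. The methyl group sits on N2. Worth keeping straight: the ends of this three-atom stretch are C5 and N2, and each holds one alkyl group, ethyl on the carbon end and methyl on the nitrogen end.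

Now the alkene, `N#C/[CH:1]=[CH:9]/C#N`. C1 and C9 are joined by a double bond. Each of them carries one hydrogen and one cyano group, and the two cyano groups are drawn trans across the double bond. C1 and C9 bear the same pair of substituents, with a cyano carbon directly attached to each.

Which bonds change? Two bonds form: C5-C1 is a new bond, and N2-C9 is a new bond. C5-N6 drops to a double bond. C1-C9 drops to a single bond. The bond between N6 and N2 is drawn single on both sides of the arrow. Nothing in the drawing breaks outright.

The product is `CC[C:5]1=[N:6][N:2](C)[C@H:9](C#N)[C@H:1]1C#N`. Reading around its ring of five atoms gives C5, N6, N2, C9, C1, and C1 closes back onto C5. The formal charges are gone from the drawing. C5 still carries the ethyl group and now has a double bond to N6. N2 still carries the methyl group. C9 and C1 each keep their hydrogen and their cyano group, and both are drawn as stereocentres.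

At the saddle point the reacting atoms form a ring of five atoms.

A bond's progress is the share made of its change in Wiberg bond order from end to end of the path; the energies, electronic, in the gas phase, at B3LYP-D3(BJ)/def2-SVP, count from the complex of the two partners. 2.7 kcal/mol up to the saddle point, -51.4 kcal/mol from end to end of the path. At the saddle point C5-C1 measures 2.32 Å (bond order 0.24) and N2-C9 measures 2.38 Å (bond order 0.22). 20%: so far, on the mean, the two forming bonds have come at the saddle point; over 273 steps of the class, computed alike, the median is 23%, and the middle eight tenths run from 19% to 26%: this step lies at the lower edge of that span, within a point of its end. Cut in two at their median reaction energy, -56.0 kcal/mol, these steps part so: the more downhill half has its saddle points at a median of 22%, the other half at 25%: in this class the bonds have come less far at the saddle points of the more downhill steps; this step is of the less downhill half. Beside two other classes computed alike, from the most downhill on, each with its median reaction energy and the median of how far the bonds have come at its saddle points: this step's class, 273 steps: -56.0 kcal/mol, 23%; a 1,3-dipolar cycloaddition of a sulfine (a thiocarbonyl oxide) to an alkene, 299 steps: -30.6 kcal/mol, 37%; a retro-hetero-Diels-Alder loss of carbon dioxide from a 3,6-dihydro-2-pyranone to a diene, 409 steps: -0.4 kcal/mol, 53%. Within 4 points of the median of this step's class: there lie eight of ten or more of its steps, and so much a next step of the class has to allow for; less far the more downhill that next step is. On the same geometries the more reliable ωB97M-V/def2-TZVP puts this step's reaction energy about 8 kcal/mol lower than B3LYP-D3(BJ)/def2-SVP does, which would make it about -59 kcal/mol. At ωB97M-V/def2-TZVP the median reaction energy for this step's class would be about -63 kcal/mol in place of -56.0 kcal/mol. At ωB97M-V/def2-TZVP the median reaction energy for the 1,3-dipolar cycloaddition of a sulfine to an alkene would be about -27 kcal/mol in place of -30.6 kcal/mol.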